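Which bonds have to be made and broken to get across `C[C@:9]1(C2CCC2)[CH:4]=[CH:2][CH2:6][S:1]1(=O)=O>>C/[C:9](C1CCC1)=[CH:4]\[CH:2]=[CH2:6].O=[S:1]=O`, and what does that step come to?

As drawn, from left to right, this step is a cheletropic loss of sulfur dioxide from a 3-sulfolene to a diene.

Two bonds break, C9-S1 and C6-S1, and these are the two bonds that tie the sulfur atom S1 into the ring. No pair of atoms that stands apart in the reactant is joined by a new bond in the products. What is new on the product side lies in the carbon chain: C9-C4 rises to a double bond, C2-C6 rises to a double bond, and C4-C2 drops to a single bond.

The reactant is one molecule, a five-membered ring of one sulfur atom and four carbons, with two oxygen atoms on the sulfur and one carbon-carbon double bond. The product side has two molecules: the open-chain diene `[CH2:6]=[CH:2]/[CH:4]=[C:9](\C)C1CCC1` and sulfur dioxide `O=[S:1]=O`, which contains S1 and both oxygens. Of the two carbons bonded to S1, C9 bears a methyl group and a cyclobutyl ring and is a stereocentre in `C[C@:9]1(C2CCC2)[CH:4]=[CH:2][CH2:6][S:1]1(=O)=O`. The other, C6, is a methylene group in the ring and a terminal methylene in the diene. At the double bond C9-C4, as drawn, the methyl group stands on the same side as C2, and the cyclobutyl ring on the opposite side.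

Both reaction energies are differences between the separate, relaxed molecules of the two sides, product side less reactant side; geometries, harmonic frequencies and energies are all computed at B3LYP-D3(BJ)/def2-SVP in the gas phase; the class is one in which one molecule becomes two. This step's reaction energy: 10.4 kcal/mol in electronic energy, 6.7 kcal/mol with zero-point energy; the correction is -3.7 kcal/mol. Zero-point energy is what vibrations hold even at absolute zero; where one molecule splits, some of its vibrations turn into translation and rotation of the two parts, which takes from the product side's zero-point energy. Whatever the class, over 8,144 computed steps in which one molecule becomes two, the largest with 24 non-hydrogen atoms, the median correction is -3.8 kcal/mol, four in five from -5.0 kcal/mol to -2.4 kcal/mol; for a step whose class is not counted, that gives: electronic reaction energy less 3.8 kcal/mol, margin 1.4 kcal/mol. Narrowed to this class (493 counted steps) the median correction is -3.5 kcal/mol and four in five fall between -3.8 kcal/mol and -3.2 kcal/mol; this step's own correction lies inside that range. The reaction energy with zero-point energy of a further step of this class is estimated by its electronic reaction energy less 3.5 kcal/mol, the margin being 0.3 kcal/mol, as far as that range reaches from the median; what the margin covers is the correction's spread, not the error of a reaction energy. This step by the coarser rule: 6.6 kcal/mol, against 6.7 kcal/mol from the calculation, a gap of 0.1 kcal/mol, inside that rule's margin of 1.4 kcal/mol. The class's rule, worked likewise: 10.4 kcal/mol less 3.5 kcal/mol gives 6.9 kcal/mol, 0.2 kcal/mol from the computed 6.7 kcal/mol, inside the class's margin of 0.3 kcal/mol; of the two the rule by the count of molecules lands nearer. On the same geometries the more reliable ωB97M-V/def2-TZVP gives this step an electronic reaction energy of +18.0 kcal/mol.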